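`O=[c:1]1[o:7][c:9](-c2ccccc2)[n:2][n:6]1-c1ccc(Br)cc1`

Start with the bonds to be made and broken, and name them by their labels: trace C1, O7, C9, N2 and N6 across the arrow in `O=[c:1]1[o:7][c:9](-c2ccccc2)[n:2][n:6]1-c1ccc(Br)cc1>>O=[C:1]=[O:7].Brc1ccc([N-:6][N+:2]#[C:9]c2ccccc2)cc1`. As drawn, from left to right, this step is a loss of carbon dioxide from a 1,3,4-oxadiazol-2(3H)-one to a nitrile imine.

What are you looking at on the left? One molecule, built on a five-membered ring of C1, O7, C9, N2 and N6, in that order around the ring. C1 is a carbonyl carbon: it carries an oxygen outside the ring, and inside the ring it is bonded to O7 and N6. C9 stands between O7 and N2 and carries a phenyl group. N6 stands between N2 and C1 and carries a phenyl ring with a bromine para to that nitrogen. N2 has no substituent; its only neighbours are C9 and N6.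

Which bonds break? Two: C9-O7 and N6-C1. Trace them around the ring and you see that they flank the pair C1 and O7. Cutting both takes that pair out of the ring, with the outer oxygen still on C1, and leaves N6, N2 and C9 as an open chain, with the bond between the two nitrogens in place.

And what has to be made? Between atoms that start apart, nothing: no new bond forms as drawn. Two bonds that stay gain order instead. On the right, C1-O7 is a double bond, so C1 now bears two doubly bonded oxygens, and that molecule is carbon dioxide. C9-N2 is a triple bond in the other product, where N2 bears a formal plus charge and N6 a formal minus charge.

B3LYP-D3(BJ)/def2-SVP for energies, geometries and harmonic frequencies alike, an ideal gas at 298.15 K and 1 atm; in this class one molecule passes through the saddle point, and barriers count from the reactant at its lowest located minimum. A Gibbs free energy of activation adds to the electronic barrier the changes in zero-point energy, thermal enthalpy and, times minus the temperature, entropy. In electronic energy 53.3 kcal/mol, in free energy 48.0 kcal/mol: this reaction's correction comes to -5.3 kcal/mol. The entropy term alone comes to -2.8 kcal/mol: a single molecule keeps its translation and nearly all its rotation on the way to the saddle point. 83 reactions counted for the class: a median correction of -5.0 kcal/mol, four in five between -5.7 kcal/mol and -4.2 kcal/mol; here it lies inside that range. Taking 5.0 kcal/mol off the electronic barrier of each of these reactions gave the one in free energy to within 0.8 kcal/mol in at least four cases in five: the margin to keep. 53.3 kcal/mol less 5.0 kcal/mol leaves 48.3 kcal/mol; computed: 48.0 kcal/mol; the gap, 0.3 kcal/mol, lies inside the margin.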